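For the step `CO[C@H]1CCN2O[C@]34C=C[C@H]([OH:9])C[C@]3(OC(=O)C4)[C@@H]2C1.CN(C)c1cc[n+:6]([C:3](C)=O)cc1.CC(=O)[O-:7]>>CO[C@H]1CCN2O[C@]34C=C[C@H]([O:9][C:3](C)=O)C[C@]3(OC(=O)C4)[C@@H]2C1.CC(=O)[OH:7].CN(C)c1cc[n:6]cc1`, what does the transition state look like, and how high is its barrier?

The step is an acyl transfer from an acyl pyridinium ion to an alcohol, with a carboxylate taking the proton.

The answer begins with the drawn structures, and with the groups on or next to the reacting atoms. The substrate bears a hydroxyl group on a ring carbon next to a carbon-carbon double bond. Its oxygen is O9 and its hydrogen is H9. The acetyl dimethylaminopyridinium carries the acetyl group on the ring nitrogen N6, which has the positive formal charge. The carbonyl carbon of that acetyl group is C3, and it also bears a methyl group. The dimethylamino group stands across the ring from N6. The acetate has the negative formal charge on O7.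

Between the reactants and the products, O9-C3 forms and H9-O7 forms; C3-N6 breaks and O9-H9 breaks. In the products O9 bears the acetyl group, O7 bears the former H9, and N6 is a neutral ring nitrogen.

What remains open? How long are these bonds at the saddle point? Around C3, how do the new bond and the old one compare there? Around H9, how do they compare?

The computed lengths of the bonds that break are a C3-N6 distance of 1.46 Å at the path's start and an O9-H9 distance of 1.00 Å in the path's first minimum. Next comes O9-C3 at 2.18 Å and H9-O7 at 1.16 Å and C3-N6 at 1.51 Å and O9-H9 at 1.26 Å at the transition state. The new bonds measure an O9-C3 distance of 1.36 Å at the path's end and an H9-O7 distance of 0.98 Å at the product end of the path.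

In this answer, GFN2-xTB yielded the bond orders, of Wiberg's kind. Around C3, the optimised structure has a bond order of 0.21 for O9-C3 in the transition structure beside a bond order of 0.85 for C3-N6. Around H9, the pair is a bond order of 0.34 for O9-H9 and a bond order of 0.50 for H9-O7.

Now the energies. Barriers are counted from the path's first minimum, in gas-phase electronic energy; at the reactant end the molecules form a single complex. A neural network potential named OrbMol v2 yielded the energies and coordinates. The potential stands in for ωB97M-V with def2-TZVPD. Electronic energies were corrected by a small network taught on like steps at the potential's target DFT level.

How high does the barrier lie? The computation shows a 7.8 kcal/mol barrier. For the step as a whole, the computed figure is a -22.2 kcal/mol reaction energy, between the path's two minima, with the products together as one complex. Just one starting conformer and arrangement of the partners was followed. Zero-point energy is missing from the electronic energies, and a hydrogen moves in this step. At the end of this path the pyridine has left the carbon; a shallow tetrahedral adduct on the way is not ruled out at the reference level.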